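`C/[C:8](=[N:1]\N)[NH:3][C:5](=O)O`

Two bonds carry this step: C5-N1 forms and N3-C5 breaks. In plain terms the carboxyl group on C5 leaves one nitrogen of the amidine-like unit and lands on the other. The starting material is `C/[C:8](=[N:1]\N)[NH:3][C:5](=O)O`, where N3 bears a hydrogen and the carboxyl carbon C5, while N1 is doubly bonded to C8 and carries the amino group. The product is `[H]/[N:3]=[C:8](\C)[N:1](N)[C:5](=O)O`, where N1 now holds both the amino group and C5, and N3 keeps only its hydrogen. The drawn double bond moves along with the group: N3-C8 rises to a double bond, and C8-N1 drops to a single bond. C8 keeps its methyl group throughout.

N1 and N3 are both attached to C8, so C5 has to pass from one to the other across that single carbon. At the saddle point the reacting atoms N1, C8, N3 and C5 form a ring of four atoms.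

For someone who wants to know whether such a shift is within reach, the questions are simple. How high is the climb to that four-membered arrangement? How does the product stand against the starting material? And how does the answer move when the same structures are evaluated with another functional and basis set?

A word on conventions comes before any energy: what follows is electronic energy at B3LYP-D3(BJ)/def2-SVP in the gas phase wherever nothing else is named, with each barrier counted from the minimum at the reactant end of the path. For the climb the calculation gives a 50.1 kcal/mol barrier in electronic energy above the minimum at the reactant end of the path at B3LYP-D3(BJ)/def2-SVP in the gas phase. For the balance between the two ends it gives a reaction energy of -1.7 kcal/mol in electronic energy between the minima at the two ends of the path at B3LYP-D3(BJ)/def2-SVP in the gas phase.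

Now the other two levels, one functional after the other. With the next functional the calculation gives a 49.0 kcal/mol barrier in electronic energy above the minimum at the reactant end of the path at M06-2X/def2-TZVP//B3LYP-D3(BJ)/def2-SVP in the gas phase, and alongside it a reaction energy of -1.4 kcal/mol in electronic energy between the minima at the two ends of the path at M06-2X/def2-TZVP//B3LYP-D3(BJ)/def2-SVP in the gas phase. Set against the starting value, going from B3LYP-D3(BJ)/def2-SVP to M06-2X/def2-TZVP//B3LYP-D3(BJ)/def2-SVP, in electronic energy in the gas phase, lowers the barrier, counted from the minimum at the reactant end of the path, by 1.2 kcal/mol.

The remaining functional is treated in the same way. Here the calculation gives a 47.3 kcal/mol barrier in electronic energy above the minimum at the reactant end of the path at ωB97M-V/def2-TZVP//B3LYP-D3(BJ)/def2-SVP in the gas phase, with a reaction energy of -1.5 kcal/mol in electronic energy between the minima at the two ends of the path at ωB97M-V/def2-TZVP//B3LYP-D3(BJ)/def2-SVP in the gas phase. According to the calculation, going from B3LYP-D3(BJ)/def2-SVP to ωB97M-V/def2-TZVP//B3LYP-D3(BJ)/def2-SVP, in electronic energy in the gas phase, lowers the barrier, counted from the minimum at the reactant end of the path, by 2.9 kcal/mol.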